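`COC(=O)[CH:9]=[N+:4]=[N-:1].C[C:3](C)=[CH2:8]`

Look at the two atoms on each side that will carry the new bonds. The alkene `[CH2:8]=[C:3](C)C` is the same in all four reactions: one of its double-bonded carbons, C3, carries two methyl groups, and the other, C8, is a methylene end. The diazo partner has a hydrogen and one other group on its carbon C9. C9 is bonded to N4, and N4 to the terminal N1. That other group on C9 is what varies.

Which bonds change? The methoxycarbonyl member serves as the example: `COC(=O)[CH:9]=[N+:4]=[N-:1].C[C:3](C)=[CH2:8]>>COC(=O)[C@@H:9]1[N:4]=[N:1][CH2:8][C:3]1(C)C`. Two bonds form, C9-C3 and N1-C8, and the atoms C9, N4, N1, C8 and C3 end up in a five-membered ring. C3-C8 drops to a single bond, and C9-N4 drops to a single bond as drawn. All four members share these changes, and in each of them the reacting atoms form a ring of five atoms at the transition state.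

What differs, and where does it sit? The varied group stands directly on a reacting atom. In `COC(=O)[CH:9]=[N+:4]=[N-:1]` that group is methoxycarbonyl, in `CC(=O)[CH:9]=[N+:4]=[N-:1]` acetyl, in `C[CH:9]=[N+:4]=[N-:1]` methyl and in `CC[CH:9]=[N+:4]=[N-:1]` ethyl. As drawn, the members fall into two pairs. In the methoxycarbonyl and acetyl members, C9 is bonded to a carbonyl carbon, which has a double bond to oxygen and stands right next to the diazo unit. In the methyl and ethyl members, C9 is bonded to a saturated carbon with no double bond. Within the first pair, the carbonyl carbon carries a methoxy oxygen in one member and a methyl group in the other. Within the second pair, the two groups differ by one methylene unit.

What should these two pairs do to the barrier? The forecaster reasoned that a saturated group on C9 would leave the dipole high in energy, with a small distortion cost and a low barrier. It expected that the smallest such group would give the lowest barrier. It expected that ethyl would behave the same way electronically and would sit just above methyl with its small extra size near the forming bond. The forecaster thought that the acetyl and methoxycarbonyl groups would conjugate with the diazo unit and stabilize the reactant, and that this would raise the distortion cost. It argued that their pull on the dipole's vacant orbital would improve the interaction with the alkene, and that this would repay only part of that cost. It reasoned that the ketone would be the stronger acceptor and would delocalize less into C9 (the latter is mistaken, as a ketone conjugates more strongly with the diazo carbon than an ester does), and that the acetyl member should therefore stay below the methoxycarbonyl member. The sequence would then run methyl, ethyl, acetyl, methoxycarbonyl.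

How high are the barriers? Barriers are counted from the separated molecules; unless something else is named they are given in electronic energy, in the gas phase, at ωB97M-V/def2-TZVP//B3LYP-D3(BJ)/def2-SVP. The blind forecast that the barriers would rise in the order the methyl member, the ethyl member, the acetyl member and the methoxycarbonyl member holds as far as the calculation tells them apart: in rising order of the barrier in electronic energy above the separated molecules at ωB97M-V/def2-TZVP//B3LYP-D3(BJ)/def2-SVP in the gas phase: the ethyl member, 18.3 kcal/mol, and the methyl member, 18.6 kcal/mol, about the same; the methoxycarbonyl member, 22.1 kcal/mol, and the acetyl member, 22.2 kcal/mol, about the same. The whole series covers a range of 3.9 kcal/mol between the lowest and the highest value of the barrier in electronic energy above the separated molecules at ωB97M-V/def2-TZVP//B3LYP-D3(BJ)/def2-SVP in the gas phase in the series.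

Which other quantity changes from member to member along with the barrier? The reaction energy is the first candidate. In rising order of the reaction energy in electronic energy between the separate, relaxed molecules of the two sides at ωB97M-V/def2-TZVP//B3LYP-D3(BJ)/def2-SVP in the gas phase: the ethyl member, -39.0 kcal/mol, and the methyl member, -38.9 kcal/mol, about the same; the methoxycarbonyl member, -30.4 kcal/mol, and the acetyl member, -30.1 kcal/mol, about the same. Does the reaction energy go along with the barrier here? Among the four members, in every pair that differs in both, the lower barrier in electronic energy above the separated molecules at ωB97M-V/def2-TZVP//B3LYP-D3(BJ)/def2-SVP in the gas phase goes with the lower reaction energy between the separate, relaxed molecules of the two sides. The next question concerns the transition state itself.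

Bond orders are Wiberg bond orders in the IAO basis and charges are IAO charges, at B3LYP-D3(BJ)/def2-SVP. In this calculation the transition state is early in all four members. How far has each new bond come? At the transition state of the methyl member, C9-C3 and N1-C8 are about equally far along, and at the transition state of the ethyl member, C9-C3 and N1-C8 are about equally far along. N1-C8 and C9-C3 are about equally far along at the transition state of the methoxycarbonyl member, and N1-C8 and C9-C3 are about equally far along at the transition state of the acetyl member.

What are the distances themselves? In the two members with a carbonyl carbon on C9, the optimised structures have C9-C3 measuring 2.28 Å at the transition state of the methoxycarbonyl member and C9-C3 measuring 2.28 Å at the transition state of the acetyl member. In the two members with a saturated carbon on C9, they have C9-C3 measuring 2.29 Å at the transition state of the methyl member and C9-C3 measuring 2.29 Å at the transition state of the ethyl member. The other new bond comes next. In rising order of the length of N1-C8 at the transition state: the acetyl member, 2.12 Å, and the methoxycarbonyl member, 2.13 Å, about the same; the ethyl member, 2.24 Å, and the methyl member, 2.24 Å, about the same. Does the N1-C8 distance at the transition state go along with the barrier? Among the four members, in every pair that differs in both, the lower barrier in electronic energy above the separated molecules at ωB97M-V/def2-TZVP//B3LYP-D3(BJ)/def2-SVP in the gas phase goes with the longer N1-C8 distance at the transition state. Now the charges, atom by atom.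

On the alkene side, in rising order of the charge on C3 at the transition state: the ethyl member, 0.01 e, and the methyl member, 0.01 e, about the same; the acetyl member, 0.04 e, and the methoxycarbonyl member, 0.04 e, about the same. On the diazo side, in rising order of the charge on N1 at the transition state: the ethyl member, -0.10 e, and the methyl member, -0.10 e, about the same; the acetyl member, -0.07 e, and the methoxycarbonyl member, -0.06 e, about the same. For C9, which bears the group that varies, in rising order of the charge on C9 at the transition state: the methoxycarbonyl member, -0.19 e, and the acetyl member, -0.18 e, about the same; the ethyl member, -0.14 e, and the methyl member, -0.13 e, about the same. Does the charge on C9 go along with the barrier? Among the four members, in every pair that differs in both, the lower barrier in electronic energy above the separated molecules at ωB97M-V/def2-TZVP//B3LYP-D3(BJ)/def2-SVP in the gas phase goes with the less negative charge on C9 at the transition state.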